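Notes to self on this ring closure, starting from what is drawn. The reactant `N/[N:3]=[C:1](N)/[CH:5]=[CH:4]\N` is an open chain of four reacting atoms, N3, C1, C5 and C4. N3 carries an amino group, C1 carries an amino group, and C4 at the other end carries an amino group and one hydrogen. C5 has only a hydrogen. The product `N[N:3]1[C:1](N)=[CH:5][CH:4]1N` is a ring of four atoms holding the same three amino groups.

Bond bookkeeping from the drawings. C4-N3 forms and closes the ring. C5-C4 drops to a single bond. C1-C5 rises to a double bond. C1-N3 drops to a single bond. Nothing breaks outright, and the reacting atoms at the transition state make a ring of four atoms.

What would one guess from the structures alone? The forecaster reasoned that the ends of the chain would join in one continuous motion. It reasoned that with a single new bond there should be no intermediate and no second event. The forecaster thought that closing a small ring should cost the chain its delocalisation, and that only one ordinary single bond would be won in return. From an energetically costly closure the forecaster inferred that the transition state should look like the product. The forecaster argued that the amino groups could polarise the chain and help the new bond along, so it expected them to take something off the cost of the closure.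

Conventions for everything below: barriers are counted from the minimum at the reactant end of the path; unless something else is named they are given in electronic energy, in the gas phase, at B3LYP-D3(BJ)/def2-SVP. Also, by bond order is meant the Wiberg bond order in the IAO basis, by charge the IAO charge.

Now along the path, watching the distance between the two chain ends. How close are C4 and N3 at the top of the climb? The calculation gives this answer: at 43% of the stretch of the path in which the bonds change the electronic energy at B3LYP-D3(BJ)/def2-SVP in the gas phase is 50.6 kcal/mol above the minimum at the reactant end of the path, with C4-N3 at 2.12 Å (bond order 0.40). On where the top sits, the transition state comes at 43% of the stretch of the path in which the bonds change. On the position: the blind forecast that the transition state would be late does not hold: judged by how far the bond changes have come, the transition state is central.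

The height of that point is the path's own barrier, and the calculation puts it as a barrier of 50.6 kcal/mol in electronic energy above the minimum at the reactant end of the path at B3LYP-D3(BJ)/def2-SVP in the gas phase. A single-point check on the same geometries gives a barrier of 50.8 kcal/mol in electronic energy above the minimum at the reactant end of the path at ωB97M-V/def2-TZVP//B3LYP-D3(BJ)/def2-SVP in the gas phase. On the height: the blind forecast of 38.0 kcal/mol for the barrier in electronic energy above the minimum at the reactant end of the path at B3LYP-D3(BJ)/def2-SVP in the gas phase came out 12.6 kcal/mol too low.

Next thing to look at is the product side of the top, again through the ring-closing contact. According to the calculation, at 75% of the stretch of the path in which the bonds change the electronic energy at B3LYP-D3(BJ)/def2-SVP in the gas phase is 44.5 kcal/mol above the minimum at the reactant end of the path, with C4-N3 at 1.84 Å (bond order 0.66).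

Last question for these notes: does the path show one event or several? On the shape: the blind forecast that the path would run in one stage holds: the path runs in one stage.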